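Question: for the shift of the formyl group in `C[C@H](C=O)/C(N)=C\N` that gives `C/C=C(/N)[C@@H](N)C=O`, how high is the barrier, how long are the two changing carbon-carbon bonds at the transition state, and where on the path does the saddle point lie?

The forecaster could see the two drawn structures, the list of bonds that change, and the method to be used; it could see no number of the calculation. With labels the reaction is `C[C@H:9]([CH:6]=O)/[C:1](N)=[CH:3]\N>>C/[CH:9]=[C:1](/N)[C@@H:3](N)[CH:6]=O`. The drawings say this much. The formyl carbon C6 is bonded to the saturated carbon C9, which also bears a methyl group. C9 is bonded to C1, which carries an amino group and is drawn with a double bond to C3, and C3 carries a second amino group. In the product C6 is attached to C3. C6-C3 forms and C9-C6 breaks. C9-C1 rises to a double bond, and C1-C3 drops to a single bond. The reacting atoms C6, C9, C1 and C3 form a ring of four atoms at the transition state.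

From these structures the forecaster reasoned that an acyl group could bridge the two ends of the three-carbon unit through its own pi system. It pictured C6 roughly equidistant from C9 and C3 at the saddle point. The forecaster mistakenly thought that the amino group on C3 would make that carbon reach readily for the formyl carbon, when in fact an enamine nitrogen makes the far carbon nucleophilic, so C3 is activated by the amino group on C1. It reasoned that the amino group on C1 should support the three-carbon fragment while the old bond stretches. It expected the methyl group on C9 to help that carbon on its way into the new double bond. The forecaster judged that these groups should ease the shift, but it also expected a four-centre exchange of two carbon-carbon bonds to remain costly, and the guessed barrier was set between these two considerations. The forecaster argued that reactant and product are close relatives and that the reaction should be close to thermoneutral. The forecaster concluded that the transition state should be central. Both partial bonds were expected to be clearly stretched, with the forming one expected to be slightly the shorter of the two.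

Now the calculation, beginning with geometry. In the reactant minimum the bond that has to go is an ordinary single bond, C9-C6 measuring 1.51 Å at the reactant end of the path. At the saddle point the optimised structure has C9-C6 measuring 1.84 Å at the transition state. For this breaking bond, the forecast of 2.12 Å for C9-C6 was 0.28 Å too long. The new bond appears in the same structure as C6-C3 measuring 1.82 Å, and its end value is C6-C3 measuring 1.52 Å at the product end of the path. The blind forecast of 2.05 Å for C6-C3 at the transition state was 0.23 Å too long. The saddle point is identified by a single imaginary frequency of 658i cm-1.

Next comes the energy, and with it the convention: the level is B3LYP-D3(BJ)/def2-SVP in the gas phase and the energies are given in electronic energy, unless something else is named; a barrier is counted from the minimum at the reactant end of the path. The climb from `C[C@H](C=O)/C(N)=C\N` to the four-membered arrangement comes out as a 45.1 kcal/mol barrier in electronic energy above the minimum at the reactant end of the path at B3LYP-D3(BJ)/def2-SVP in the gas phase. On the height of that climb, the blind forecast of 31.0 kcal/mol for the barrier in electronic energy above the minimum at the reactant end of the path at B3LYP-D3(BJ)/def2-SVP in the gas phase was 14.1 kcal/mol too low. The two minima are separated by a reaction energy of 3.6 kcal/mol in electronic energy between the minima at the two ends of the path at B3LYP-D3(BJ)/def2-SVP in the gas phase.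

What remains is the place of the saddle point on the path, which is read from the bond orders; bond orders are Wiberg bond orders in the IAO basis and charges are IAO charges. The two partial bonds appear as C6-C3 with a bond order of 0.61 at the transition state and C9-C6 with a bond order of 0.59. The backbone of the three-carbon unit shows C9-C1 with a bond order of 1.16 and C1-C3 with a bond order of 1.09. Counted as progress, the two forming and breaking bonds have made 51% of their change in bond order on average. As to position, the blind forecast that the transition state would be central holds: the saddle point is central.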